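Which bonds have to be made and broken in this step? Read them off the reaction as drawn: `CC(C)/[C:5](C)=[S+:2]/[O-:7].N#C[C:4]#[C:9]C#N>>CC(C)[C@@:5]1(C)[S:2][O:7][C:9](C#N)=[C:4]1C#N`. Two bonds form, C5-C4 and O7-C9. Nothing is severed outright: C5-S2 drops to a single bond, and C4-C9, drawn triple in the molecule with two cyano groups, is drawn double in the product. What does that give you? Walk round the atoms: C5, S2, O7, C9, C4 and back to C5. That is a ring of five atoms in the product, with a cyano group on each of C9 and C4, and with the methyl and isopropyl groups on C5.

As drawn, from left to right, this step is a 1,3-dipolar cycloaddition of a sulfine (a thiocarbonyl oxide) to an alkyne.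

Where does the path between the two sides lie? The saddle point of this step, where the five reacting atoms form a ring, and the minima on both sides were optimised at B3LYP-D3(BJ)/def2-SVP. Every other level you meet today is a single point on those geometries. Two questions are open. How high is the saddle point, and how far does that number differ from level to level?

Energies are given in electronic energy at B3LYP-D3(BJ)/def2-SVP in the gas phase, unless something else is named, and a barrier is counted from the separated molecules.

Start with the level of the geometry: the calculation gives a barrier of 7.7 kcal/mol in electronic energy above the separated molecules at B3LYP-D3(BJ)/def2-SVP in the gas phase. And the whole step, from the reactants to the ring? It comes with a -58.3 kcal/mol reaction energy in electronic energy between the separate, relaxed molecules of the two sides at B3LYP-D3(BJ)/def2-SVP in the gas phase.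

Now change one thing, the basis set, and keep the structures you already have. Single points on them yield a barrier of 7.7 kcal/mol in electronic energy above the separated molecules at B3LYP-D3(BJ)/6-31G(d)//B3LYP-D3(BJ)/def2-SVP in the gas phase. For the whole step they yield a -56.9 kcal/mol reaction energy in electronic energy between the separate, relaxed molecules of the two sides at B3LYP-D3(BJ)/6-31G(d)//B3LYP-D3(BJ)/def2-SVP in the gas phase. Going from B3LYP-D3(BJ)/def2-SVP to B3LYP-D3(BJ)/6-31G(d)//B3LYP-D3(BJ)/def2-SVP, in electronic energy in the gas phase, moves the barrier, counted from the separated molecules, by 0.1 kcal/mol, which counts as about the same.

What happens when functional and basis set both change? Again on those structures, the saddle point now comes out with a barrier of 16.9 kcal/mol in electronic energy above the separated molecules at ωB97M-V/def2-TZVP//B3LYP-D3(BJ)/def2-SVP in the gas phase. The step as a whole carries a -52.2 kcal/mol reaction energy in electronic energy between the separate, relaxed molecules of the two sides at ωB97M-V/def2-TZVP//B3LYP-D3(BJ)/def2-SVP in the gas phase. Going from B3LYP-D3(BJ)/def2-SVP to ωB97M-V/def2-TZVP//B3LYP-D3(BJ)/def2-SVP, in electronic energy in the gas phase, raises the barrier, counted from the separated molecules, by 9.2 kcal/mol.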